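`C/[N:7]=[C:6](\C)[C:1](=O)O`

Begin with a ring of three atoms, C1, C6 and N7: these are the reacting atoms, and they form that ring at the saddle point of this reaction: `C/[N:7]=[C:6](\C)[C:1](=O)O>>C/[N+:7]([C:1](=O)O)=[C-:6]\C`. A class here gathers steps in which the same bonds change; in this step a carbon-nitrogen bond forms and a carbon-carbon bond breaks; its fellow members are steps that start from one molecule, from two public data sets, recomputed here. The class takes in which changing bonds share an atom and leaves out all else in a structure; in size the members go up to 10 non-hydrogen atoms.

What is the starting molecule? It is an imine. N7 carries a methyl group and is joined by a double bond to C6, and C6 carries a second methyl group and C1. And what is C1? It is the carbon of a carboxylic acid group, with one oxygen joined by a double bond and a hydroxyl group joined by a single bond. Its one link to the rest of the molecule is C1-C6. No atom of the reactant bears a formal charge. Which bonds change, then, as you read the labels across the arrow? C1-C6 breaks, and C1-N7 forms, a new bond between the acid carbon and the nitrogen neighbour of C6. What is new in the product? The acid group stands on N7, which also bears a formal positive charge, and C6 now bears a formal negative charge beside its methyl group.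

In this class one molecule passes through the saddle point; level, geometries and harmonic frequencies: B3LYP-D3(BJ)/def2-SVP, gas phase; both barriers count from the minimum at the reactant end of the path. At absolute zero the vibrations still hold energy, the zero-point energy; its change up to the saddle point corrects the electronic barrier. This step's barrier is 62.0 kcal/mol in electronic energy and 60.2 kcal/mol with zero-point energy: a correction of -1.8 kcal/mol. 250 steps of the class are counted: their median correction is -2.1 kcal/mol, and four of five run from -3.1 kcal/mol to -1.7 kcal/mol; this step's correction lies inside that range. A margin of 1.0 kcal/mol around the electronic barrier less 2.1 kcal/mol took in at least four in five of these steps: keep it for a further step. On this step the rule predicts 59.9 kcal/mol, the calculation finds 60.2 kcal/mol, 0.3 kcal/mol away, inside the margin.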